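Let us begin with what is drawn in `CCC(=O)[C@@H:8]([O:7][CH:4]=[CH2:1])[CH:6]=[CH2:9]`. C8 bears three things: the propanoyl group, the ether oxygen O7 and the vinyl group that starts at C6. O7 in turn bears a second vinyl group, C4 and C1. The atoms O7, C4, C1, C9, C6 and C8 can close a ring of six. C1-C9 forms and O7-C8 breaks. C4-O7 rises to a double bond, an aldehyde. C8-C6 rises to a double bond next to the ketone. C1-C4 drops to a single bond, and C6-C9 drops to a single bond. What we get is `CCC(=O)/[CH:8]=[CH:6]\[CH2:9][CH2:1][CH:4]=[O:7]`.

What would we say about the height with no computer at hand? The forecaster reasoned that the propanoyl group on C8 should ease the climb by spreading out partial charge at that carbon and by starting to conjugate with the growing double bond. It expected the cis product to demand a pseudo-axial place for that group in the chair, which should cancel part of the benefit. The barrier was therefore expected close to that of a plain allyl vinyl ether. For the reaction energy, the forecaster argued that a new carbonyl pi bond should be worth much more than an alkene pi bond. It expected the conjugation with the ketone to add to the release, and it thought the cis arrangement would take a little back.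

Now we need a convention: unless something else is named, an energy here is an electronic energy at ωB97M-V/def2-TZVP on geometries from B3LYP-D3(BJ)/def2-SVP in the gas phase, and a barrier is counted from the reactant at its lowest located minimum. For the chair saddle point we write down a barrier in electronic energy above the reactant at its lowest located minimum at ωB97M-V/def2-TZVP//B3LYP-D3(BJ)/def2-SVP in the gas phase that comes to 31.6 kcal/mol. On the height, the blind forecast of 30.0 kcal/mol for the barrier in electronic energy above the reactant at its lowest located minimum at ωB97M-V/def2-TZVP//B3LYP-D3(BJ)/def2-SVP in the gas phase came out 1.6 kcal/mol too low, which counts as a hit. The blind forecast of -22.0 kcal/mol for the reaction energy in electronic energy between the separate, relaxed molecules of the two sides at ωB97M-V/def2-TZVP//B3LYP-D3(BJ)/def2-SVP in the gas phase came out 2.9 kcal/mol too low.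

Next we change the kind of energy, one rung at a time. With vibrations in their ground states we have a barrier in electronic energy with zero-point energy above the reactant at its lowest located minimum at ωB97M-V/def2-TZVP//B3LYP-D3(BJ)/def2-SVP in the gas phase that comes to 30.6 kcal/mol. On the enthalpy rung, going from electronic energy to enthalpy at B3LYP-D3(BJ)/def2-SVP in the gas phase lowers the barrier, counted from the reactant at its lowest located minimum, by 1.5 kcal/mol. Then comes a barrier in free energy (harmonic, 1 atm) above the reactant at its lowest located minimum at ωB97M-V/def2-TZVP//B3LYP-D3(BJ)/def2-SVP in the gas phase that comes to 31.5 kcal/mol. The treatment after Grimme places each vibration's entropy between that of a harmonic oscillator and that of a free rotor, closer to the rotor the softer the vibration, while zero-point energy and enthalpy stay harmonic. With it we find a barrier in free energy (low modes after Grimme, 1 atm) above the reactant at its lowest located minimum at ωB97M-V/def2-TZVP//B3LYP-D3(BJ)/def2-SVP in the gas phase that comes to 31.2 kcal/mol. At the other standard state we read a barrier in free energy (low modes after Grimme, 1 M) above the reactant at its lowest located minimum at ωB97M-V/def2-TZVP//B3LYP-D3(BJ)/def2-SVP in the gas phase that comes to 31.2 kcal/mol.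

Finally, from where do we count? The path itself ends in a minimum of its own, and from there the same saddle point has a barrier in electronic energy above the minimum at the reactant end of the path at ωB97M-V/def2-TZVP//B3LYP-D3(BJ)/def2-SVP in the gas phase that comes to 25.8 kcal/mol.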